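`COc1ccc([C-:6]([CH:9]=[CH2:8])[N+:3]#[C:7]C)cc1>>COc1ccc([C:6]2=[CH:9][CH2:8][C:7](C)=[N:3]2)cc1`

`CO[C-:6]([CH:9]=[CH2:8])[N+:3]#[C:7]C>>CO[C:6]1=[CH:9][CH2:8][C:7](C)=[N:3]1`

One class holds both reactions shown: taken from left to right as drawn, either one is a 1,5-electrocyclisation of a C-vinyl nitrile ylide.

One group separates the two structures: the substituent on C6 is a 4-methoxyphenyl ring in the 4-methoxyphenyl member, attached through a ring carbon, and a methoxy group in the methoxy member, attached through its oxygen. Left-hand side, both members: an open chain. C6 carries a formal negative charge and is bonded to C9 and N3. N3 carries a formal positive charge and is triple-bonded to C7, which bears a methyl group. C9 is double-bonded to the terminal methylene carbon C8. Right-hand side, both members: a five-membered ring running C6, C9, C8, C7, N3. What is new there: C7-C8 forms and closes the ring, and C6-C9 rises to a double bond. C9-C8 drops to a single bond. C7-N3 is drawn triple on the left and double on the right. Nothing breaks outright, and the two formal charges are gone. The varied group stands on C6 on both sides, so it sits directly on an atom whose bonds change. C6 is no end of the new bond: C9 stands between it and C8, and N3 between it and C7.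

Lower means further towards the negative; at 1.0 kcal/mol or less apart, two reaction energies are too close to call; the level B3LYP-D3(BJ)/def2-SVP and the gas phase are common to the four reaction energies; the structures of reactants and products were optimised once, at B3LYP-D3(BJ)/def2-SVP, and their harmonic frequencies come from that level too; a reaction energy is, for both members, the difference between the reactant and the product, each at its lowest located minimum, left-hand side subtracted from right-hand side; the conditions behind a free energy are an ideal gas at 1 atm for each molecule, and 298.15 K.

The 4-methoxyphenyl member has a reaction energy of -43.7 kcal/mol in electronic energy, the methoxy member one of -45.8 kcal/mol; the difference comes to 2.1 kcal/mol, and the lower value belongs to the methoxy member.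

In free energy the reaction energy of the 4-methoxyphenyl member is -40.1 kcal/mol and that of the methoxy member -41.8 kcal/mol: a difference of 1.7 kcal/mol, and the methoxy member lies lower.

The difference, the methoxy member's reaction energy less the 4-methoxyphenyl member's, is itself a reaction energy: that of a formal exchange, the methoxy member's reaction run forwards and the 4-methoxyphenyl member's run backwards.

On going from electronic energy to free energy the reaction energy of the 4-methoxyphenyl member shifts by +3.6 kcal/mol, the one of the methoxy member by +4.0 kcal/mol; the difference reads -2.1 kcal/mol in electronic energy and -1.7 kcal/mol in free energy and so changes by 0.4 kcal/mol.

In this class, where 112 pairs of 98 reactions are counted, the median shift of a reaction energy is 3.9 kcal/mol in size, the median change of a difference 0.6 kcal/mol; eight in ten differences change by 1.1 kcal/mol or less; a lower member can be named in electronic energy in 81 pairs: in free energy the same member is lower in 78, the other in none, and the call is too close in 3; this pair was itself counted.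

For one more pair from the class, the difference in electronic energy is kept as the estimate in free energy, with 1.1 kcal/mol either way covering eight cases out of ten; in 78 of the 81 ranked pairs the lower member stays the same; single reaction energies are shifted at least twice as much, 3.9 kcal/mol against 0.6 kcal/mol in the median; the counts compare one setting with the other and give no verdict on the harmonic treatment.

This pair's own difference changes by 0.4 kcal/mol between the two settings, within the rule's 1.1 kcal/mol; and the methoxy member keeps the lower reaction energy from electronic energy to free energy.

How often such an estimate holds was counted on some computed cases of the class; for further cases it may hold less often.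

The electronic reaction energies are better taken from ωB97M-V/def2-TZVP, which on the same geometries gives -52.6 kcal/mol for the 4-methoxyphenyl member and -54.4 kcal/mol for the methoxy member.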